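At the reactant end of the path, before any bond has started to change, the molecule is `CO[B:2](OC)[CH2:5]/[CH:8]=[CH:9]/C(F)F`. The whole step, with labels on the reacting atoms, is `CO[B:2](OC)[CH2:5]/[CH:8]=[CH:9]/C(F)F>>CO[B:2](OC)[C@H:9](C(F)F)[CH:8]=[CH2:5]`. As drawn, from left to right, this step is a 1,3-borotropic shift of an allylboron compound.

In the reactant, the boron atom B2 carries two methoxy groups and one carbon substituent, the methylene carbon C5. C5 is bonded to C8, and C8 is joined by a double bond to C9. The three carbons C5, C8 and C9 make up the allyl unit. Its two ends are different as drawn: C5 carries two hydrogens beside B2 and C8, while C9 carries one hydrogen and a difluoromethyl group. C8, in the middle of the unit, carries one hydrogen. The carbon of the difluoromethyl group bears two fluorine atoms and a hydrogen, and it stands next to the reacting atom C9.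

The product at the other end of the path is `CO[B:2](OC)[C@H:9](C(F)F)[CH:8]=[CH2:5]`. It has the same atoms in a different arrangement, so the step is an isomerisation. Boron now sits at the other end of the allyl unit, and the two methoxy groups are still on it. In the course of the step, the new bond B2-C9 forms and B2-C5 breaks. C5-C8 rises to a double bond, and C8-C9 drops to a single bond. The chain of three carbons stays connected throughout, and no bond of the methoxy groups or of the difluoromethyl group is on the list of changes.

The product therefore ends in a vinyl group, with C5 as its methylene end. C9 now bears four different substituents: boron, the difluoromethyl group, C8 and a hydrogen. It is drawn as a stereocentre with one defined configuration, whereas the reactant as drawn has no stereocentre.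

Counted from the minimum at the reactant end of the path, the energies are electronic, at B3LYP-D3(BJ)/def2-SVP in the gas phase; how far a bond has come is measured by the share made of its change in Wiberg bond order from end to end of the path. The barrier comes to 40.0 kcal/mol, the reaction energy to -0.1 kcal/mol. The saddle point has B2-C9 at 1.92 Å (bond order 0.44) and B2-C5 at 1.88 Å (bond order 0.50). There the two forming and breaking bonds have come 48% of their way on the mean; in its class, 135 steps computed alike, the median is 54% and eight of ten lie between 49% and 59%: this step lies at the lower edge of that span, within a point of its end. Halved at the median of their reaction energies, +4.5 kcal/mol, these steps show a median of 52% at the saddle points of the less uphill half and of 54% in the other half: 2 points apart, the less uphill half the less far along, but step by step the tie is weak (a correlation of +0.49 between reaction energy and progress; under +0.50): in this class the two halves do not part clearly; this step is of the less uphill half. Taken class by class, 154 classes computed alike: the classes' saddle points lie at a median of 26% in the third with the most downhill median reaction energies (-108.0 kcal/mol to -35.0 kcal/mol), 39% in the middle third, 51% in the third at the uphill end (-10.0 kcal/mol to +38.3 kcal/mol); this step's class, at +4.5 kcal/mol, belongs to the last third; for related steps textbooks know this direction, the more downhill the earlier the saddle point, as the Hammond postulate. In this step's class the bonds have come within 5 points of the class's median in eight of ten or more of the steps: so much to allow for on a next step of the class.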